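`[RhH:5]<-1(<-[CH2:4]=[CH:1]1CCOC(=O)c1c(nc2c(c1N)cnn2CCCCC)C)(<-[C-]#[O+])(<-[C-]#[O+])<-[P:2](C)(C)C`

Your organic partner is a butenyl ester of a fused pyridine and pyrazole ring pair, with an amino group and a methyl group flanking the ester on the pyridine ring and a pentyl chain on a pyrazole nitrogen, and it is bound to rhodium through its end alkene, C1 and C4: `[RhH:5]<-1(<-[CH2:4]=[CH:1]1CCOC(=O)c1c(nc2c(c1N)cnn2CCCCC)C)(<-[C-]#[O+])(<-[C-]#[O+])<-[P:2](C)(C)C>>[Rh:5]([C@H:1](CCOC(=O)c1c(N)c2cnn(CCCCC)c2nc1C)[CH3:4])(<-[C-]#[O+])(<-[P:2](C)(C)C)<-[C-]#[O+]`. Who supplies the numbers for this walk? The origin of the geometries and energies is OrbMol v2 (a neural network potential). How do you read the drawing? Arrows in the drawing mark atoms through which ligands lend electrons to the metal, and arrows from neighbouring carbons stand together for one side-on hold. Here that unit is C1-C4, with two ethylene carbons leading from C1 to the ester oxygen. What else sits on the metal? In the starting complex Rh5 bears trimethylphosphine and two carbon monoxide ligands, and H5 is bonded to Rh5 too. Which atoms move? The step is a hydride shift from rhodium to the end carbon of a bound alkene. As drawn, C4-H5 forms, and Rh5-H5 and Rh5-C4 break. In the end drawing C1 is bonded to Rh5, and C4 has become a methyl group on C1.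

The drawing leaves two questions open. How does the alkene stand at the outset? The alkene starts turned across the bond from Rh5 to H5 and must line up on the way. How do the ligands lie around the metal? One arrangement of the ligands was computed.

Now follow the shape through the three points. What happens to the departing hydrogen? In the first minimum Rh5-H5 is 1.56 Å, at the transition state 1.63 Å. Where does it arrive? At the transition state C4-H5 is 1.61 Å, in the second minimum 1.09 Å. What holds the alkene carbons to the metal along the way? Rh5-C4 measures 2.26 Å in the transition structure, and Rh5-C1 is 2.14 Å in the transition structure. What becomes of the alkene itself? C1-C4 passes from 1.39 Å through 1.42 Å at the transition state to 1.53 Å. How is the moving hydrogen placed at the saddle? The angle C1-Rh5-H5 is 78° at the saddle, and at the transition state the angle Rh5-H5-C4 comes to 89°. And the phosphorus? Rh5-P2 is 2.35 Å in the first minimum and 2.30 Å in the transition structure.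

Where do the energies come from? OrbMol v2 aims to copy ωB97M-V/def2-TZVPD, and a small network taught at this level on like steps corrected the electronic energies. Zero-point energy is left out of the electronic energies, and a hydrogen moves in this step. Counting starts at the starting minimum, with gas-phase electronic energy. What does the hydrogen shift cost you? It takes a climb of 15.9 kcal/mol to the saddle point. A single starting conformer stands behind the barrier. Where do you land? The step ends 5.9 kcal/mol below its start, with 21.8 kcal/mol for the reverse step standing behind you.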